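Start with what sits where. In the labelled diene `CO/[CH:4]=[CH:7]/[CH:1]=[CH2:3]` the methoxy group is attached through its oxygen to C4, one end of the diene. The other end, C3, is a plain methylene end. C7 and C1 are the inner carbons, each with one hydrogen and no group on it. In the labelled alkyne `N#C[C:5]#[CH:6]` the cyano group sits on C5, and C6 carries a hydrogen.

The two molecules can meet in two ways, and the fork lies in which alkyne carbon goes to which diene end. On the ortho path C3-C6 and C4-C5 form, and the cyano group ends up on the ring carbon next to the one with the methoxy group: `CO/[CH:4]=[CH:7]/[CH:1]=[CH2:3].N#C[C:5]#[CH:6]>>CO[C@H:4]1[CH:7]=[CH:1][CH2:3][CH:6]=[C:5]1C#N`. On the meta path C3-C5 and C4-C6 form, and C6 stands between the carbon with the methoxy group and the one with the cyano group: `CO/[CH:4]=[CH:7]/[CH:1]=[CH2:3].N#C[C:5]#[CH:6]>>CO[C@@H:4]1[CH:7]=[CH:1][CH2:3][C:5](C#N)=[CH:6]1`. Each product as drawn is a six-membered ring. The remaining changes are shared: C1-C7 rises to a double bond, C3-C1 and C7-C4 drop to a single bond, and the alkyne's triple bond ends as a double bond. At the transition state of either path the reacting atoms form a ring of six atoms.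

Which pairing, then, and by how much? The forecaster reasoned that the methoxy oxygen would push electron density through the diene. It reasoned that the largest share of the reactive frontier density would end up on C3, with less on C4. The forecaster thought that the cyano group would leave C6 as the most accepting site of the alkyne, and it thought that C5 would best stabilize negative charge. The forecaster judged that pairing C3 with C6 and C4 with C5 would be the best match. The forecaster argued that the meta pairing would fight the polarization of both partners. The forecaster expected that the ortho barrier would lie below the meta barrier, and it guessed a size for that gap.

Energies are given in electronic energy at ωB97M-V/def2-TZVP//B3LYP-D3(BJ)/def2-SVP in the gas phase, unless something else is named, and a barrier is counted from the separated molecules. The blind forecast that the ortho path would have the lower barrier holds: the barrier in electronic energy above the separated molecules at ωB97M-V/def2-TZVP//B3LYP-D3(BJ)/def2-SVP in the gas phase on the ortho path, 17.0 kcal/mol, is lower than that on the meta path, 19.4 kcal/mol. On the size of the separation, the blind forecast of 3.0 kcal/mol for the gap by which the ortho path would lie below the other, both barriers taken in electronic energy above the separated molecules at ωB97M-V/def2-TZVP//B3LYP-D3(BJ)/def2-SVP in the gas phase, came out 0.6 kcal/mol too large, which counts as a hit.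

In the calculation, the barrier in electronic energy above the separated molecules at ωB97M-V/def2-TZVP//B3LYP-D3(BJ)/def2-SVP in the gas phase of the ortho path lies 2.4 kcal/mol below that of the meta path, and the ortho path is favoured over the meta path, of the paths computed.

Now the transition states themselves. For these, by bond order is meant the Wiberg bond order in the IAO basis, by charge the IAO charge, at B3LYP-D3(BJ)/def2-SVP. How far have the new bonds come on each path? The transition state is early in both paths. On the ortho path, C3-C6 has covered 40% of the way to its product bond order at the ortho transition state, while C4-C5 has covered 13% of the way to its product bond order. At the ortho transition state, C3-C6 is further along than C4-C5. On the meta path, C3-C5 has covered 26% of the way to its product bond order at the meta transition state, while C4-C6 has covered 32% of the way to its product bond order.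

Next, the alkyne carbons, one with the cyano group and one with the hydrogen. They show a charge of -0.13 e on C6 at the ortho transition state and a charge of -0.12 e on C5. On the other path they show a charge of -0.08 e on C5 at the meta transition state and a charge of -0.17 e on C6. On the diene ends, the two paths are about the same in the charge on C3 and the charge on C4, all at the transition state.

Then the products. The reaction energy in electronic energy between the separate, relaxed molecules of the two sides at ωB97M-V/def2-TZVP//B3LYP-D3(BJ)/def2-SVP in the gas phase on the meta path, -62.4 kcal/mol, and that on the ortho path, -62.6 kcal/mol, are about the same.

Worth keeping beside the main barriers for later: the barrier in electronic energy above the separated molecules at B3LYP-D3(BJ)/def2-SVP in the gas phase on the meta path, 14.1 kcal/mol, is higher than that on the ortho path, 9.2 kcal/mol.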